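Drawn out, the step reads `c1cc(-n2nc(C(N(C)C)=O)[c:4]c2N(C(=O)c2cc(ccc2Cl)-c2ncccc2)C[CH:1]=[CH2:7])ccc1>>N(C(=O)c1[c:4]2[CH2:7][CH:1]CN(C(=O)c3c(Cl)ccc(-c4ccccn4)c3)c2n(-c2ccccc2)n1)(C)C`. The reactant holds a five-membered ring with two adjacent nitrogens, one of them carrying a phenyl group. C4 is the ring carbon that bears the radical. One ring neighbour of C4 carries the dimethylamide group, and the other carries an amide nitrogen. That nitrogen holds the allyl group and a benzoyl group with a chlorine and a pyridyl ring on it. C1 and C7 are the two alkene carbons of the allyl group: C7 is the methylene end, and C1 is joined to the carbon next to nitrogen. The step is an attack of an aryl radical on an allyl group that closes a six-membered ring. C7-C4 is the one new bond, and C7-C1 drops to a single bond. The new ring runs through C4, C7, C1, the carbon next to nitrogen, the amide nitrogen and the ring carbon bearing it. In the product C1 carries the radical.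

How far apart are C7 and C4 in the transition structure, and how much has the alkene bond stretched there? The drawn double bond has C7-C1 measuring 1.32 Å at the path's start. The transition state shows C7-C4 measuring 2.46 Å at the transition state and C7-C1 at 1.34 Å at the saddle. The new ring has a C7-C4 distance of 1.50 Å at the end of the path and C7-C1 at 1.49 Å at the end of the path.

How high is the climb, and where does the step finish? For the energies, the measure is gas-phase electronic energy, from the starting minimum. The neural network potential OrbMol v2 supplied both geometries and energies. The ring closure has a 1.2 kcal/mol barrier. The new ring comes with a reaction energy of -49.2 kcal/mol, between the path's two minima. The path was traced from one starting conformer. The potential approximates ωB97M-V/def2-TZVPD.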